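Let us begin with what stays the same. Both reactions start from `C[C:1]#[N+:3][O-:4]`, and in both its carbon C1 and its oxygen O4 add across a carbon-sulfur double bond. Here is one of the pair as drawn: `C[C:1]#[N+:3][O-:4].c1coc([CH:2]=[S:8])n1>>C[C:1]1=[N:3][O:4][C@@H:2](c2ncco2)[S:8]1`. The product is a five-membered ring holding C1, N3, O4, C2 and S8. C1-S8 forms, O4-C2 forms, C1-N3 drops from a triple to a double bond, and S8-C2 drops to a single bond.

What we change is the group on C2. One partner is `S=Cc1ncco1`, with an oxazol-2-yl ring on that carbon, and the other is `C=S`, with a hydrogen there. The change therefore sits directly on an atom that gains a bond.

That leaves us some questions on the board. What happens to the barrier? Does the new bond at C2 respond, or the new bond at the other end of the ring, or both? And where does each reaction end?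

Let us agree on our energies: unless something else is named, an energy here is an electronic energy at ωB97M-V/def2-TZVP on geometries from B3LYP-D3(BJ)/def2-SVP in the gas phase, and a barrier is counted from the separated molecules. Now the barrier. In the calculation, from the hydrogen member to the oxazol-2-yl member the barrier in electronic energy above the separated molecules at ωB97M-V/def2-TZVP//B3LYP-D3(BJ)/def2-SVP in the gas phase goes up by 1.8 kcal/mol, from 0.9 kcal/mol to 2.7 kcal/mol.

We turn to the two transition states, where the reacting atoms form a ring of five atoms. We begin at the carbon that carries the group, with the new bond O4-C2. Reading the optimised structures, O4-C2 at the transition state of the hydrogen member, 2.26 Å, is shorter than that bond at the transition state of the oxazol-2-yl member, 2.40 Å. We also want to follow bond orders: by bond order is meant the Wiberg bond order in the IAO basis, at B3LYP-D3(BJ)/def2-SVP. How far has this bond come? The share of its change in bond order that O4-C2 has made at the transition state of the hydrogen member, 23%, and that at the transition state of the oxazol-2-yl member, 20%, are about the same.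

Then we go to the other new bond, between the sulfur and C1. Here C1-S8 at the transition state of the hydrogen member, 2.49 Å, is longer than that bond at the transition state of the oxazol-2-yl member, 2.37 Å. And its progress? The share of its change in bond order that C1-S8 has made at the transition state of the oxazol-2-yl member, 30%, is larger than that at the transition state of the hydrogen member, 23%.

Let us look at each member's pair of bonds. At the transition state of the hydrogen member, O4-C2 and C1-S8 are about equally far along. Over the pair, the transition state is early in both members.

Where does each reaction end? The reaction energy in electronic energy between the separate, relaxed molecules of the two sides at ωB97M-V/def2-TZVP//B3LYP-D3(BJ)/def2-SVP in the gas phase for the oxazol-2-yl member, -45.0 kcal/mol, is higher than that for the hydrogen member, -50.2 kcal/mol.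

Let us also put up the barriers from the geometry calculations: the barrier in electronic energy above the separated molecules at B3LYP-D3(BJ)/def2-SVP in the gas phase for the oxazol-2-yl member, -0.8 kcal/mol, is higher than that for the hydrogen member, -2.1 kcal/mol.

Does the O4-C2 distance at the transition state go along with the barrier in this pair?

In this pair the lower barrier in electronic energy above the separated molecules at ωB97M-V/def2-TZVP//B3LYP-D3(BJ)/def2-SVP in the gas phase goes with the shorter O4-C2 distance at the transition state.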